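Student: What changes, atom by atom, between the two sides of `CC[N+:2](=[CH2:8])[C-:7](C#N)[C:6](CC(=O)OC)=[O:1]>>CC[N:2]1[CH2:8][O:1][C:6](CC(=O)OC)=[C:7]1C#N`?

Tutor: Start with what the left-hand drawing puts at the reacting atoms. The methylene end C8 is doubly bonded to N2, which also carries an ethyl group and a formal plus charge. C7, bonded to N2, carries the formal minus charge and a cyano group. C6, next to C7, is a ketone carbon: it holds O1 by a double bond and bears a methylene that leads on to a methyl ester group.

The step drawn here, read from left to right, is a ring closure of an acyl azomethine ylide to a 4-oxazoline.

The atoms C8, N2, C7, C6 and O1 run as an open chain on the left, and C8-O1 forms between the two ends of that chain. This is the one new bond on the product side, and no pair of atoms bonded on the left comes apart on the right. What is gone is two double bonds: N2-C8 drops to a single bond, and C6-O1 drops to a single bond as well. C7-C6 rises to a double bond. The right-hand molecule holds a five-membered ring and has no formal charge on any atom.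

Throughout this class one molecule becomes another; a single level serves throughout, B3LYP-D3(BJ)/def2-SVP in the gas phase, for geometries and harmonic frequencies too; a reaction energy here is the product side's energy less the reactant side's, taken between the reactant and the product, each at its lowest located minimum; the free energies refer to 298.15 K and to ideal gases at 1 atm each; by the entropy term is meant minus the temperature times the step's change of entropy: plus where entropy falls, minus where it rises. The correction of this step is +2.3 kcal/mol: its reaction energy is -2.2 kcal/mol in electronic energy and 0.1 kcal/mol in free energy. The number of molecules stays the same, so translation and nearly all rotation carry over: the entropy term alone comes to +1.4 kcal/mol; zero-point energy and thermal enthalpy make up the other +0.9 kcal/mol of the correction. Class aside, over 17,607 computed steps in which one molecule becomes another, none larger than 26 non-hydrogen atoms, the corrections centre on a median of +0.1 kcal/mol, with four in five between -1.6 kcal/mol and +3.1 kcal/mol; so the rule by the count of molecules reads, for a step of no known class: its electronic reaction energy unchanged, with 3.0 kcal/mol as the margin. Counting this class alone, 55 steps give a median correction of +1.3 kcal/mol, four in five between +0.8 kcal/mol and +1.8 kcal/mol; this step's own correction lies over that range. On a further step of the class the estimate of the reaction energy in free energy is its electronic reaction energy plus 1.3 kcal/mol, with a margin of 0.5 kcal/mol, and at least four in five of the counted corrections lie that near the median; it is the correction's spread that the margin measures: how accurate the reaction energy is at this level is another matter. This step by the count of molecules: -2.2 kcal/mol unchanged, against 0.1 kcal/mol from the calculation, a gap of 2.3 kcal/mol, inside the count's margin of 3.0 kcal/mol. The class's rule, worked likewise: -2.2 kcal/mol plus 1.3 kcal/mol gives -0.9 kcal/mol, and that lies 1.0 kcal/mol from the computed 0.1 kcal/mol, outside the class's margin of 0.5 kcal/mol; of the two the class's rule lands nearer. With the geometries unchanged, a better level, ωB97M-V/def2-TZVP, gives this step an electronic reaction energy of -7.7 kcal/mol. In free energy that makes -5.4 kcal/mol, which is downhill, not uphill.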